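Here is the reaction as drawn: `C[Se@:5](=[O:8])[C@:3]1(Cc2ccccc2)CC[CH2:7]1>>C[Se:5][OH:8].c1ccc(C[C:3]2=[CH:7]CC2)cc1`. As drawn, from left to right, this step is a selenoxide syn elimination. What sits at the reacting atoms? On the left, C3 is a member of a four-membered ring of carbons, and it bears a benzyl group and the selenium atom Se5. Se5 carries a methyl group and O8, drawn with a double bond. Bonded to C3 in the ring stands C7, a methylene carbon, and H7 is one of its two hydrogens. Which bonds change, then? You can read three off the drawing: H7-C7 breaks, H7-O8 forms, and C3-Se5 breaks. C7-C3 rises to a double bond. And what comes out? You get two molecules. One is `C[Se:5][OH:8]`, in which Se5 holds the methyl group and O8 by single bonds, and O8 holds the former H7. The other is `[CH:7]1=[C:3](Cc2ccccc2)CC1`, a cyclobutene with the benzyl group on C3 and a single hydrogen on C7.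

Every barrier here is an electronic energy at B3LYP-D3(BJ)/def2-SVP; nothing was optimised in a solvent model: the gas-phase geometries are kept, and the energy in such a model is computed on them as they are; as its zero a barrier has the reactant at its lowest located minimum. This step's barrier stands at 19.7 kcal/mol in the gas phase and at 21.4 kcal/mol in a conductor-like polarizable continuum model of toluene; the shift with the change of medium is +1.7 kcal/mol. With 134 steps of this class counted, the barrier shifts by a median of +1.1 kcal/mol, in eight of ten steps by +0.4 kcal/mol to +1.5 kcal/mol; this step belongs to those counted and lies above that span. If a further step of this class is in question, to get the barrier in the conductor-like model of toluene, add 1.1 kcal/mol to the one in the gas phase; the margin that goes with the estimate is 0.7 kcal/mol, the span's greatest distance from the median; the margin takes up the spread of the shift: how near a continuum model comes to a real solvent is another matter; at 0.7 kcal/mol the margin is over half of the median's 1.1 kcal/mol: the rule says which way the barrier shifts rather than how far. Worked through for this step, 19.7 kcal/mol plus 1.1 kcal/mol equals 20.8 kcal/mol, beside 21.4 kcal/mol computed in the conductor-like model of toluene; the two lie 0.6 kcal/mol apart, inside the margin; with nothing added the gap would be 1.7 kcal/mol; the margin goes by the span's longer side, so a step past the end that lies nearer the median may still be inside it. On the same geometries the more reliable ωB97M-V/def2-TZVP gives this step a gas-phase barrier of 27.4 kcal/mol.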